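What has to change in `OC[C:9]([S:3][CH2:5][CH:6]=[CH2:7])=[CH2:2]` to give `OC[C:9](=[S:3])[CH2:2][CH2:7][CH:6]=[CH2:5]`? One bond forms, C2-C7, between the two methylene ends of the chain. One bond breaks, S3-C5, the link from sulfur to the allyl carbon. The drawn structures show the remainder. C9-S3 rises to a double bond and C5-C6 rises to a double bond. C2-C9 drops to a single bond and C6-C7 drops to a single bond. The hydroxymethyl group on C9 is the same on both sides of the arrow.

What shape does the saddle point have? In the optimised transition state the reacting atoms form a ring of six atoms, a boat.

How high does it lie? A height means nothing until its convention is fixed: energies are given in electronic energy at B3LYP-D3(BJ)/def2-SVP in the gas phase, unless something else is named, and a barrier is counted from the reactant at its lowest located minimum. On those terms the search for the saddle point yields a barrier in electronic energy above the reactant at its lowest located minimum at B3LYP-D3(BJ)/def2-SVP in the gas phase that comes to 21.7 kcal/mol. Where does the product stand? The same structures give a -9.6 kcal/mol reaction energy in electronic energy between the separate, relaxed molecules of the two sides at B3LYP-D3(BJ)/def2-SVP in the gas phase.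

How much of that answer belongs to the level at which the structures were found? The saddle point and the minima on both sides are kept as they are, and each is given a new energy at two further levels. With the next level in turn, the calculation finds a barrier in electronic energy above the reactant at its lowest located minimum at ωB97X-D/6-311+G(d,p)//B3LYP-D3(BJ)/def2-SVP in the gas phase that comes to 27.4 kcal/mol. What is the difference? Set against B3LYP-D3(BJ)/def2-SVP, ωB97X-D/6-311+G(d,p)//B3LYP-D3(BJ)/def2-SVP raises the barrier, counted from the reactant at its lowest located minimum, by 5.7 kcal/mol, both in electronic energy in the gas phase. For the two sides of the arrow one obtains a -10.3 kcal/mol reaction energy in electronic energy between the separate, relaxed molecules of the two sides at ωB97X-D/6-311+G(d,p)//B3LYP-D3(BJ)/def2-SVP in the gas phase.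

And the remaining level? Here the result is a barrier in electronic energy above the reactant at its lowest located minimum at ωB97M-V/def2-TZVP//B3LYP-D3(BJ)/def2-SVP in the gas phase that comes to 28.9 kcal/mol. Beside it stands a -8.3 kcal/mol reaction energy in electronic energy between the separate, relaxed molecules of the two sides at ωB97M-V/def2-TZVP//B3LYP-D3(BJ)/def2-SVP in the gas phase. As for the distance from the starting value, set against B3LYP-D3(BJ)/def2-SVP, ωB97M-V/def2-TZVP//B3LYP-D3(BJ)/def2-SVP raises the barrier, counted from the reactant at its lowest located minimum, by 7.1 kcal/mol, both in electronic energy in the gas phase.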